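`CC(C)[S@:6](=[O:7])[S:9][CH2:3]c1ccccc1Cl`

The ring in which the bonds change at the saddle point holds five atoms, O7, S6, S9, C3 and H3, and it belongs to the reaction `CC(C)[S@:6](=[O:7])[S:9][CH2:3]c1ccccc1Cl>>CC(C)[S:6][OH:7].Clc1ccccc1[CH:3]=[S:9]`. As drawn, from left to right, this step is a syn elimination of a thiosulfinate over five centres, giving a thiocarbonyl compound and a sulfenic acid.

In the reactant `CC(C)[S@:6](=[O:7])[S:9][CH2:3]c1ccccc1Cl`, S6 carries the isopropyl group, the doubly bonded oxygen O7 and its third neighbour, S9. S9 is bonded to C3, and C3 bears H3, another hydrogen and a benzene ring with chlorine on the carbon next to the point of attachment. The drawn structures require H3 to pass from C3 to O7, so H3-O7 forms and H3-C3 breaks. S9-S6 breaks in the same step, and the molecule splits in two. C3-S9 rises to a double bond, and S6-O7 drops to a single bond. S6 departs with O7 and H3 in the sulfenic acid `CC(C)SO`, while C3 and S9 remain joined in the thiocarbonyl compound `S=Cc1ccccc1Cl`.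

The saddle point and the minima on both sides were optimised at B3LYP-D3(BJ)/def2-SVP in the gas phase. The other levels enter as two single points on these structures. How high does the saddle point stand above the reactant at each level? How far do the numbers differ from level to level? What follows is electronic energy at B3LYP-D3(BJ)/def2-SVP in the gas phase, with each barrier counted from the reactant at its lowest located minimum, wherever nothing else is named. The optimised structures yield a barrier of 15.7 kcal/mol in electronic energy above the reactant at its lowest located minimum at B3LYP-D3(BJ)/def2-SVP in the gas phase. The first single point arrives at a barrier of 20.2 kcal/mol in electronic energy above the reactant at its lowest located minimum at B3LYP-D3(BJ)/6-31G(d)//B3LYP-D3(BJ)/def2-SVP in the gas phase. The second single point delivers a barrier of 24.5 kcal/mol in electronic energy above the reactant at its lowest located minimum at M06-2X/def2-TZVP//B3LYP-D3(BJ)/def2-SVP in the gas phase.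

The same three levels apply to the two sides of the reaction, with the reactant on one side and the sulfenic acid and the thiocarbonyl compound on the other. The optimised minima yield a reaction energy that comes to 15.9 kcal/mol in electronic energy between the separate, relaxed molecules of the two sides at B3LYP-D3(BJ)/def2-SVP in the gas phase. The first single point brings a reaction energy that comes to 18.0 kcal/mol in electronic energy between the separate, relaxed molecules of the two sides at B3LYP-D3(BJ)/6-31G(d)//B3LYP-D3(BJ)/def2-SVP in the gas phase. The second single point returns a reaction energy that comes to 19.6 kcal/mol in electronic energy between the separate, relaxed molecules of the two sides at M06-2X/def2-TZVP//B3LYP-D3(BJ)/def2-SVP in the gas phase.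

How far does each single point stand from the barrier of the optimised structures? For the first single point, set against B3LYP-D3(BJ)/def2-SVP, B3LYP-D3(BJ)/6-31G(d)//B3LYP-D3(BJ)/def2-SVP raises the barrier, counted from the reactant at its lowest located minimum, by 4.5 kcal/mol; both barriers are in electronic energy in the gas phase. For the second single point, set against B3LYP-D3(BJ)/def2-SVP, M06-2X/def2-TZVP//B3LYP-D3(BJ)/def2-SVP raises the barrier, counted from the reactant at its lowest located minimum, by 8.8 kcal/mol; both barriers are in electronic energy in the gas phase.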